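In the reactant `C[C@@H:7]([CH:2]=O)[C@@H:9](N)[CH3:3]` the two central carbons, C7 and C9, are joined to each other, and each carries a methyl group. C7 also bears the formyl carbon C2, while C9 bears the amino group; the methyl group on C9 is the labelled carbon C3. The products are the enamine `C/[CH:7]=[CH:9]/N` and the aldehyde `O=[CH:2][CH3:3]`. Comparing the two sides of `C[C@@H:7]([CH:2]=O)[C@@H:9](N)[CH3:3]>>C/[CH:7]=[CH:9]/N.O=[CH:2][CH3:3]` fixes the bookkeeping. C9-C3 breaks and C7-C2 breaks, which frees the methyl carbon and the formyl carbon from the chain. C3-C2 forms and joins these two fragments. C9-C7 rises to a double bond between the carbons left in the chain. The carbonyl oxygen, the amino nitrogen and the methyl group on C7 keep all their drawn bonds.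

The four labelled carbons are thus the whole of the event, and at the saddle point the reacting atoms C2, C3, C9 and C7 form a ring of four atoms. Two carbon-carbon single bonds are given up for one new single bond and one double bond. How high is the barrier for such an exchange, and how does the answer depend on the level at which the energy is evaluated?

A convention is needed before any energy is quoted: the level is B3LYP-D3(BJ)/def2-SVP in the gas phase and the energies are given in electronic energy, unless something else is named; a barrier is counted from the minimum at the reactant end of the path. The saddle point and the minima on both sides were optimised at that level only, and each further level enters as a single point on those structures.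

The shifts are taken first, starting with the level that keeps the basis set of the optimisation. For this step, in electronic energy in the gas phase, the change from B3LYP-D3(BJ)/def2-SVP to B3LYP/def2-SVP//B3LYP-D3(BJ)/def2-SVP moves the barrier, counted from the minimum at the reactant end of the path, by 0.0 kcal/mol, which counts as about the same. The next level has another name in both of its parts, and in electronic energy in the gas phase, the change from B3LYP-D3(BJ)/def2-SVP to M06-2X/def2-TZVP//B3LYP-D3(BJ)/def2-SVP raises the barrier, counted from the minimum at the reactant end of the path, by 3.3 kcal/mol. For the remaining level, in electronic energy in the gas phase, the change from B3LYP-D3(BJ)/def2-SVP to ωB97M-V/def2-TZVP//B3LYP-D3(BJ)/def2-SVP raises the barrier, counted from the minimum at the reactant end of the path, by 3.6 kcal/mol.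

What, then, are the barriers themselves? In the same order of levels, keeping the structures of the saddle point and of the minima on both sides as B3LYP-D3(BJ)/def2-SVP gave them, the barrier in electronic energy above the minimum at the reactant end of the path in the gas phase is 70.3 kcal/mol at B3LYP-D3(BJ)/def2-SVP, 70.4 kcal/mol at B3LYP/def2-SVP, 73.7 kcal/mol at M06-2X/def2-TZVP and 74.0 kcal/mol at ωB97M-V/def2-TZVP.

The second quantity of interest is the energy balance between the two ends of the path. The geometry's own level yields a 15.0 kcal/mol reaction energy in electronic energy between the minima at the two ends of the path at B3LYP-D3(BJ)/def2-SVP in the gas phase. The single points on the same structures give a 13.3 kcal/mol reaction energy in electronic energy between the minima at the two ends of the path at B3LYP/def2-SVP//B3LYP-D3(BJ)/def2-SVP in the gas phase. Next stands a 16.2 kcal/mol reaction energy in electronic energy between the minima at the two ends of the path at M06-2X/def2-TZVP//B3LYP-D3(BJ)/def2-SVP in the gas phase. The series closes with a 17.1 kcal/mol reaction energy in electronic energy between the minima at the two ends of the path at ωB97M-V/def2-TZVP//B3LYP-D3(BJ)/def2-SVP in the gas phase.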